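In the reaction `O=[C:1]1[C@@H:8]2C[C@@H](c3ccsc3)[C@@H:5]([CH:7]=[CH:9]2)[O:4]1>>O=[C:1]=[O:4].c1cc([C@@H]2C[CH:8]=[CH:9][CH:7]=[CH:5]2)cs1`, the carbonyl carbon C1 of the lactone bridge is joined to C8 and to the ring oxygen O4, and O4 is joined to C5. C5 stands next to the ring carbon that carries the thienyl group, C8 stands next to a methylene group, and the double bond C7-C9 links C5 to C8 across the ring. The bonds C8-C1 and C5-O4 break. C8-C9, C7-C5 and O4-C1 rise to double bonds, and C9-C7 drops to a single bond.

The step drawn here, read from left to right, is a retro-Diels-Alder loss of carbon dioxide from the bicyclic adduct of a 2-pyrone and an alkene.

The forecaster reasoned that six electrons would shift around a cycle through a single transition state with no intermediate, so the path should run in one stage. The forecaster judged C5-O4 the weaker sigma bond and C8-C1 the stronger, so C5-O4 should lengthen first and C8-C1 should follow. It also argued that O4 would be eager to join C1 as a full carbonyl. The forecaster pictured a central transition state, with both bonds stretched and neither gone. The forecaster guessed a barrier for this bridged lactone as well.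

The setting, unless another is named: electronic energy, B3LYP-D3(BJ)/def2-SVP, the gas phase, with a barrier measured from the minimum at the reactant end of the path. By bond order is meant the Wiberg bond order in the IAO basis, by charge the IAO charge.

The two bonds to watch are C8-C1 and C5-O4. 4% of the way along the stretch of the path in which the bonds change, the electronic energy at B3LYP-D3(BJ)/def2-SVP in the gas phase lies 9.7 kcal/mol above the minimum at the reactant end of the path; C8-C1 measures 1.53 Å (bond order 0.92), C5-O4 measures 1.65 Å (0.80).

How many stages does the change take? The blind forecast that the path would run in one stage holds: along the path the bonds change in one stage.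

Do C8-C1 and C5-O4 change together or one after the other? The forecast that C5-O4 would change before C8-C1 along the path holds: along the path C8-C1 lags behind C5-O4. In figures, C5-O4 is half changed at 38% of the stretch of the path in which the bonds change, and C8-C1 is half changed at 60% of that stretch.

Where does the transition state lie? The transition state lies at 52% of that stretch. The blind forecast that the transition state would be central holds: at the transition state the two breaking bonds stand, on average, at 54% of their change in bond order; under 40% counts as early and over 60% as late, so it is central; the per cent of the stretch measures something else, the place on the way.

How high is the barrier? The calculation puts it at a barrier of 38.6 kcal/mol at ωB97M-V/def2-TZVP//B3LYP-D3(BJ)/def2-SVP in the gas phase, in electronic energy, above the minimum at the reactant end of the path. On the path itself the figure is a barrier of 31.6 kcal/mol at B3LYP-D3(BJ)/def2-SVP in the gas phase, in electronic energy, above the minimum at the reactant end of the path. The blind forecast of 33.0 kcal/mol for the barrier in electronic energy above the minimum at the reactant end of the path at B3LYP-D3(BJ)/def2-SVP in the gas phase proved 1.4 kcal/mol too high, which counts as a hit.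

Beyond the transition state, C8-C1 and C5-O4 are again the bonds to read. 76% of the way along the stretch of the path in which the bonds change, the electronic energy at B3LYP-D3(BJ)/def2-SVP in the gas phase lies 23.5 kcal/mol above the minimum at the reactant end of the path; C8-C1 measures 2.09 Å (bond order 0.25), C5-O4 measures 2.37 Å (0.07). The point at 76% of that stretch is not the path's end: its energy stands 31.2 kcal/mol above the minimum at the product end of the path. The step has a reaction energy of -7.7 kcal/mol at B3LYP-D3(BJ)/def2-SVP in the gas phase, in electronic energy, between the minima at the two ends of the path.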